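`C/[N:1]=[C:3](\c1ccc(Cl)cc1)[N:7]=[N+:2]=[N-:8]`

Look at the atoms that will react and at what sits on them. N1 carries a methyl group. C3 carries the chlorophenyl ring and is bonded to both N1 and N7. N7, N2 and N8 make up the azide chain on C3, with N8 at its end. Here is the step as drawn: `C/[N:1]=[C:3](\c1ccc(Cl)cc1)[N:7]=[N+:2]=[N-:8]>>C[n:1]1[c:3](-c2ccc(Cl)cc2)[n:7][n:2][n:8]1`

As drawn, from left to right, this step is an azide-tetrazole ring closure.

Which bonds must you account for? The one bond that forms is N1-N8, and none breaks. The product as drawn holds a five-membered ring of one carbon and four nitrogens.

What should the closure cost? The forecaster pictured the lone pair on N1 attacking N8 in a single concerted move. The forecaster assumed that the methyl group on N1 left the chain ready for closure. The forecaster reasoned that the main cost would lie in bending the azide unit. It thought that the methyl group would ease the attack a little. It expected the aryl group on C3 to have a small net effect. The forecaster judged that the closure should be moderately easy. The forecaster expected the step to be clearly downhill because the new ring would be aromatic and the product would gain a sigma bond.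

So how high is the barrier? Every energy from here on starts from one convention: barriers are counted from the reactant at its lowest located minimum; unless something else is named they are given in electronic energy, in the gas phase, at ωB97M-V/def2-TZVP//B3LYP-D3(BJ)/def2-SVP. The calculation finds a barrier of 13.9 kcal/mol in electronic energy above the reactant at its lowest located minimum at ωB97M-V/def2-TZVP//B3LYP-D3(BJ)/def2-SVP in the gas phase. The blind forecast of 18.0 kcal/mol for the barrier in electronic energy above the reactant at its lowest located minimum at ωB97M-V/def2-TZVP//B3LYP-D3(BJ)/def2-SVP in the gas phase lies 4.1 kcal/mol over the calculated value.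

Now change the kind of energy, one term at a time. With zero-point energy included, you have a barrier of 13.4 kcal/mol in electronic energy with zero-point energy above the reactant at its lowest located minimum at ωB97M-V/def2-TZVP//B3LYP-D3(BJ)/def2-SVP in the gas phase. Turn to enthalpy and you meet a barrier of 12.9 kcal/mol in enthalpy above the reactant at its lowest located minimum at ωB97M-V/def2-TZVP//B3LYP-D3(BJ)/def2-SVP in the gas phase. Free energy comes next, with a barrier of 14.2 kcal/mol in free energy (harmonic, 1 atm) above the reactant at its lowest located minimum at ωB97M-V/def2-TZVP//B3LYP-D3(BJ)/def2-SVP in the gas phase.

What is the treatment of low modes after Grimme? It places each vibration's entropy between that of a harmonic oscillator and that of a free rotor, the softer the vibration the closer to the rotor. That treatment brings a barrier of 14.0 kcal/mol in free energy (low modes after Grimme, 1 atm) above the reactant at its lowest located minimum at ωB97M-V/def2-TZVP//B3LYP-D3(BJ)/def2-SVP in the gas phase. And the standard state? Switch it and you find a barrier of 14.2 kcal/mol in free energy (harmonic, 1 M) above the reactant at its lowest located minimum at ωB97M-V/def2-TZVP//B3LYP-D3(BJ)/def2-SVP in the gas phase, and with the softened modes a barrier of 14.0 kcal/mol in free energy (low modes after Grimme, 1 M) above the reactant at its lowest located minimum at ωB97M-V/def2-TZVP//B3LYP-D3(BJ)/def2-SVP in the gas phase.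

From where do you count? The minimum at the reactant end of the path is a starting point of its own, and from it you have a barrier of 13.8 kcal/mol in electronic energy above the minimum at the reactant end of the path at ωB97M-V/def2-TZVP//B3LYP-D3(BJ)/def2-SVP in the gas phase.

Where does the step lead? The path ends with a -23.3 kcal/mol reaction energy in electronic energy between the minima at the two ends of the path at ωB97M-V/def2-TZVP//B3LYP-D3(BJ)/def2-SVP in the gas phase. The same two minima show a -17.9 kcal/mol reaction energy in electronic energy between the minima at the two ends of the path at B3LYP-D3(BJ)/def2-SVP in the gas phase. The separate molecules give a -23.2 kcal/mol reaction energy in electronic energy between the separate, relaxed molecules of the two sides at ωB97M-V/def2-TZVP//B3LYP-D3(BJ)/def2-SVP in the gas phase. The blind forecast of -16.0 kcal/mol for the reaction energy in electronic energy between the separate, relaxed molecules of the two sides at ωB97M-V/def2-TZVP//B3LYP-D3(BJ)/def2-SVP in the gas phase lies 7.2 kcal/mol over the calculated value.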